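What does "the barrier" mean for the step `FC(F)(F)OC[C:1]#[CH:5].C[B:7](C)[Cl:8]>>C[B:7](C)/[CH:5]=[C:1](/COC(F)(F)F)[Cl:8]`, when one and the same saddle point can be quoted as several different numbers?

C5-B7 and C1-Cl8 have to form, and B7-Cl8 has to break. C5-C1 is drawn as a triple bond on the left and as a double bond on the right. Boron thus ends on the terminal carbon C5 with its two methyl groups still attached, and chlorine ends on C1, which keeps the methylene carbon bearing the trifluoromethoxy group. As drawn, from left to right, this step is a haloboration of an alkyne, boron and the halogen adding to one side over four centres.

Three questions are open. How high does the saddle point stand? What happens to that number from one kind of energy to the next? What happens to it when the geometries stay and the level changes?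

The level is ωB97M-V/def2-TZVP//B3LYP-D3(BJ)/def2-SVP in the gas phase, the energies are given in electronic energy and a barrier is counted from the separated molecules, unless something else is named. On that footing the calculation finds a 17.8 kcal/mol barrier above the separated molecules, in electronic energy at ωB97M-V/def2-TZVP//B3LYP-D3(BJ)/def2-SVP in the gas phase.

Zero-point energy is the vibrational energy that a molecule keeps even in its lowest vibrational state. Counting it in brings an 18.7 kcal/mol barrier above the separated molecules, in electronic energy with zero-point energy at ωB97M-V/def2-TZVP//B3LYP-D3(BJ)/def2-SVP in the gas phase. At the level of the geometries, the same move looks like this: going from electronic energy to electronic energy with zero-point energy at B3LYP-D3(BJ)/def2-SVP in the gas phase moves the barrier, counted from the separated molecules, by 0.9 kcal/mol: the two values count as about the same. Enthalpy is the next kind, and the saddle point then has an 18.1 kcal/mol barrier above the separated molecules, in enthalpy at ωB97M-V/def2-TZVP//B3LYP-D3(BJ)/def2-SVP in the gas phase. Going from electronic energy to enthalpy at B3LYP-D3(BJ)/def2-SVP in the gas phase moves the barrier, counted from the separated molecules, by 0.3 kcal/mol: the two values count as about the same.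

Free energy comes next, with a 31.6 kcal/mol barrier above the separated molecules, in free energy (harmonic, 1 atm) at ωB97M-V/def2-TZVP//B3LYP-D3(BJ)/def2-SVP in the gas phase. What does this move come to at the level of the geometries? Going from electronic energy to free energy (harmonic, 1 atm) at B3LYP-D3(BJ)/def2-SVP in the gas phase raises the barrier, counted from the separated molecules, by 13.8 kcal/mol. Another treatment of the low vibrational modes gives a 32.2 kcal/mol barrier above the separated molecules, in free energy (low modes after Grimme, 1 atm) at ωB97M-V/def2-TZVP//B3LYP-D3(BJ)/def2-SVP in the gas phase. The standard state is the remaining choice, and changing it leads to a 29.7 kcal/mol barrier above the separated molecules, in free energy (harmonic, 1 M) at ωB97M-V/def2-TZVP//B3LYP-D3(BJ)/def2-SVP in the gas phase. With the other treatment of the low modes, the same change leads to a 30.3 kcal/mol barrier above the separated molecules, in free energy (low modes after Grimme, 1 M) at ωB97M-V/def2-TZVP//B3LYP-D3(BJ)/def2-SVP in the gas phase.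

Now the kind of energy goes back to electronic energy, and the level is what changes. Keeping the structures of the saddle point and of the minima on both sides as B3LYP-D3(BJ)/def2-SVP gave them, the barrier in electronic energy above the separated molecules in the gas phase is 14.3 kcal/mol at B3LYP-D3(BJ)/def2-SVP, 13.2 kcal/mol at B3LYP-D3(BJ)/6-31G(d), 19.8 kcal/mol at M06-2X/def2-TZVP and 17.8 kcal/mol at ωB97M-V/def2-TZVP. How does each of the two remaining levels stand against the level of the geometries? In electronic energy in the gas phase, the change from B3LYP-D3(BJ)/def2-SVP to B3LYP-D3(BJ)/6-31G(d)//B3LYP-D3(BJ)/def2-SVP lowers the barrier, counted from the separated molecules, by 1.1 kcal/mol. In electronic energy in the gas phase, the change from B3LYP-D3(BJ)/def2-SVP to M06-2X/def2-TZVP//B3LYP-D3(BJ)/def2-SVP raises the barrier, counted from the separated molecules, by 5.5 kcal/mol.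

The path closes with a reaction energy of -10.8 kcal/mol between the minima at the two ends of the path, in electronic energy at ωB97M-V/def2-TZVP//B3LYP-D3(BJ)/def2-SVP in the gas phase. The same minima also show a reaction energy of -11.6 kcal/mol between the minima at the two ends of the path, in electronic energy at B3LYP-D3(BJ)/def2-SVP in the gas phase.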